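`C/[C:2](O)=[C:5](/N)C[CH:7]=[O:3]`

The ring of reacting atoms at the saddle point has four members, C2, C5, C7 and O3, and every bond change of the step `C/[C:2](O)=[C:5](/N)C[CH:7]=[O:3]>>C[C@:2]1(O)[O:3][C@@H:7]2C[C:5]21N` lies along it. Sorted by what happens to the bonds, this step stands with steps that start from one molecule, from a public data set, recomputed at one level, in which likewise a carbon-carbon bond forms, a carbon-oxygen bond forms, a carbon-carbon double bond becomes a single bond and a carbon-oxygen double bond becomes a single bond. Of a structure only the changing bonds, and which of them have an atom in common, decide on membership; 9 non-hydrogen atoms is the largest member's size. The reactant is an open chain of five carbons, with a carbon-carbon double bond between C2 and C5 and an aldehyde group at one end. C2 bears a methyl group and a hydroxyl group. C5 bears an amino group and a methylene group, and this methylene group links C5 to C7. C7 is the aldehyde carbon: it bears one hydrogen and is double-bonded to O3. C5-C7 forms, and C2-O3 forms in the same step. C2-C5 drops to a single bond, and C7-O3 drops to a single bond. The product is bicyclic. Its new rings are a three-membered carbon ring of C5, C7 and the methylene carbon and an oxygen-containing ring of C2, O3, C7 and C5, and the two rings share the new bond C5-C7. C2 now bears O3 beside its hydroxyl group, C5 is bonded to three carbons beside its amino group, and O3 is an ether oxygen between C2 and C7. Measured from the minimum at the reactant end of the path, the two barriers share one level, B3LYP-D3(BJ)/def2-SVP in the gas phase, which also gave geometries and harmonic frequencies; in this class one molecule passes through the saddle point. To the electronic barrier is added the change in zero-point energy, the energy that a molecule's vibrations keep even at absolute zero. This step's barrier goes from 66.6 kcal/mol in electronic energy to 65.6 kcal/mol with zero-point energy: by -1.0 kcal/mol. 107 steps counted for the class: a median correction of -1.6 kcal/mol, four in five between -2.5 kcal/mol and -1.0 kcal/mol; this step's correction lies at the upper end of that range. A margin of 0.9 kcal/mol around the electronic barrier less 1.6 kcal/mol took in at least four in five of these steps: keep it for a further step. What the median correction gives here, 65.0 kcal/mol, misses the computed 65.6 kcal/mol by 0.6 kcal/mol: inside the margin.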